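The groups at the reacting atoms can be read off the reaction as drawn, `Br[C:7]#[N+:9][O-:4].c1coc([CH:5]=[O:2])n1>>Br[C:7]1=[N:9][O:4][C@H:5](c2ncco2)[O:2]1`: a bromine atom sits on C7, and an oxazole ring sits on C5, bonded through the ring carbon that lies between the ring oxygen and the ring nitrogen. The step drawn here, read from left to right, is a 1,3-dipolar cycloaddition of a nitrile oxide to a carbonyl group. On the left stand two molecules. The nitrile oxide `[O-:4][N+:9]#[C:7]Br` is a chain of bromine, C7, N9 and O4, with a triple bond between C7 and N9, a formal positive charge on N9 and a formal negative charge on O4. The aldehyde `[O:2]=[CH:5]c1ncco1` carries one hydrogen on C5, and C5 has a double bond to O2. On the right stands one molecule, `Br[C:7]1=[N:9][O:4][C@H:5](c2ncco2)[O:2]1`, with a five-membered ring of C7, N9, O4, C5 and O2 and no formal charges. New on the product side are C7-O2 and O4-C5, and no bond is gone. O2-C5 drops to a single bond, and C7-N9 is drawn as a double bond. C5 now bears two ring oxygens, its hydrogen and the oxazole ring; it is a stereocentre, drawn with one configuration. The two levels differ in how the energy is computed, not in the structures: the geometries are those of B3LYP-D3(BJ)/def2-SVP; all energies are electronic energies in the gas phase; reaction energies are differences between the separate, relaxed molecules of the two sides. For this step the calculation gives a reaction energy of -32.7 kcal/mol at B3LYP-D3(BJ)/def2-SVP and of -30.4 kcal/mol at B3LYP-D3(BJ)/def2-TZVP: a shift of +2.3 kcal/mol. For this class (73 counted steps), shifts run from +2.8 kcal/mol to +4.9 kcal/mol in eight cases of ten, with a median of +3.9 kcal/mol; this step is among those counted and lies under that span. Given a further step of the class, its reaction energy at B3LYP-D3(BJ)/def2-SVP plus 3.9 kcal/mol stands for the one at B3LYP-D3(BJ)/def2-TZVP, allowing 1.1 kcal/mol, as far as that span reaches from the median; it is the shift's spread that the margin measures: how near either level comes to the true value is another matter. This step by the rule: -32.7 kcal/mol plus 3.9 kcal/mol comes to -28.8 kcal/mol, where B3LYP-D3(BJ)/def2-TZVP gives -30.4 kcal/mol; the difference, 1.6 kcal/mol, is outside the margin. With the geometries unchanged, a better level, ωB97M-V/def2-TZVP, gives this step a reaction energy of -42.4 kcal/mol.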